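`[Pd:2]([Cl:4])([C@@H:1]([CH2:3]c1nc2c(cccc2C)cc1CNc1ccc(cc1)F)C(=O)OC)<-[C:6]1N(c2c(C)cc(C)cc2C)C=CN1c1c(cc(C)cc1C)C>>[PdH:2]<-1(<-[C:6]2N(C=CN2c2c(cc(C)cc2C)C)c2c(C)cc(cc2C)C)(<-[CH:3](=[CH:1]1C(OC)=O)c1c(CNc2ccc(F)cc2)cc2c(c(ccc2)C)n1)[Cl:4]`

Start at the far end of the drawing, at the fluorophenyl ring. Its amine nitrogen carries a methylene, and that methylene sits on a quinoline, a pyridine ring fused to a benzene ring. The benzene half of the quinoline holds a methyl group on the carbon next to the fusion beside the ring nitrogen. The ring carbon on the other side of that nitrogen carries C3, a methylene that holds H3. From C3 the chain runs to C1, which carries a methyl ester and sits directly on Pd2. That brings us to the metal. The ligands of Pd2 at the start include a dimesityl imidazolylidene carbene and chloride. The step is the loss of a beta hydrogen from a palladium alkyl to the metal. By the drawing, Pd2-H3 forms, and C3-H3 breaks; C3 joins Pd2 as part of the bound alkene. The origin of both geometries and energies is OrbMol v2, a neural network potential.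

Now for what the drawing leaves open. Does the metal already touch H3 at the start? Though it is not drawn, at the start H3 and C3 are already held by Pd2, an agostic contact. What stands across from what on the metal? At the start C1 stands across Pd2 from C6, at the end the former H3 from Cl4, and no rearranged form was examined. How do the alkene's groups lie at the end? At the end the two groups on the bound alkene stand on opposite sides of the double bond.

Next, the shape at the three points. How far has H3 travelled by the saddle point? C3-H3 is 1.25 Å before the step and 1.66 Å in the transition structure. Pd2-H3 is 1.55 Å in the transition state and 1.53 Å after the step. Does the metal keep its hold on both carbons of the chain? Before the step Pd2-C3 is 2.23 Å, at the transition state 2.20 Å. Pd2-C1 is 2.05 Å before the step, 2.14 Å in the transition structure and 2.23 Å after the step. What happens to the link between those carbons? C1-C3 is 1.47 Å before the step, 1.41 Å in the transition state and 1.37 Å after the step. Do the carbene and the chloride keep their places? Before the step Pd2-C6 is 2.05 Å, at the transition state 2.02 Å, after the step 1.99 Å. Before the step Pd2-Cl4 is 2.32 Å, at the transition state 2.37 Å, after the step 2.41 Å. The angle C1-Pd2-Cl4 is 100° before the step, 95° in the transition state and 86° after the step.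

On to the energies, and how tall this step is. OrbMol v2 was fitted to ωB97M-V/def2-TZVPD, and a small network trained at that level on like steps corrected its electronic energies. Zero-point energy is not part of the electronic energies, and a hydrogen moves in this step. Counting starts at the starting minimum, in gas-phase electronic energy. The step has a barrier of 2.1 kcal/mol. The barrier comes from a single starting conformer. The end lies 1.2 kcal/mol below the start. In one direction, forward or back, the barrier lies near the method's error.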